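Take what a forecaster could see on the page: the drawn structures, the bonds that change, the level and the medium. No energy, no distance and no charge stood there. The reactant is `[CH2:7]=[CH:1][CH2:6][C@H:3]([C:4](=[CH2:2])c1ccccc1)C(F)(F)F`. C3 carries the trifluoromethyl group and is joined to C6, the methylene of a three-carbon arm that runs on through C1 to the terminal C7. Next to C3 sits C4, which carries the phenyl ring and a double bond to the methylene C2. C7-C2 forms and C6-C3 breaks. In the drawing, C3-C4 and C1-C6 each rise to a double bond, while C7-C1 and C4-C2 each drop to a single bond.

As drawn, from left to right, this step is a Cope rearrangement.

The forecaster reasoned that the phenyl group on C4 would help the central carbons carry radical-like character. It expected both partial bonds to tighten and the barrier to fall clearly under that of the unsubstituted diene. The forecaster argued that C3 would trade its saturated setting for a double bond conjugated with the phenyl ring, and that the step should release energy. From that it expected a transition state displaced toward the reactant side, an early one. The forecaster concluded that both distances would be pulled in, and that C7-C2 would stay longer than C6-C3.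

Now to the calculation, and to the height of the climb. For the energies, barriers are counted from the minimum at the reactant end of the path; unless something else is named they are given in electronic energy, in the gas phase, at ωB97M-V/def2-TZVP//B3LYP-D3(BJ)/def2-SVP. The calculation arrives at a 39.2 kcal/mol barrier in electronic energy above the minimum at the reactant end of the path at ωB97M-V/def2-TZVP//B3LYP-D3(BJ)/def2-SVP in the gas phase. The blind forecast of 29.0 kcal/mol for the barrier in electronic energy above the minimum at the reactant end of the path at ωB97M-V/def2-TZVP//B3LYP-D3(BJ)/def2-SVP in the gas phase lies 10.2 kcal/mol under the calculated value.

Next, the two bonds at the heart of the step. The breaking bond begins as C6-C3 at 1.54 Å at the reactant end of the path, and the saddle point has C6-C3 at 2.07 Å at the transition state. The forecast of 1.95 Å for C6-C3 is 0.12 Å shorter than the calculated value and counts as a hit. The new bond ends up as C7-C2 at 1.55 Å at the product end of the path, and the saddle point holds C7-C2 at 2.09 Å at the transition state. The forecast of 2.20 Å for C7-C2 is 0.11 Å longer than the calculated value and counts as a hit. Side by side, C7-C2 at the transition state, 2.09 Å, and C6-C3, 2.07 Å, are about the same.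

Lengths give only part of the picture, so the electrons come next. To follow them, by bond order is meant the Wiberg bond order in the IAO basis, by charge the IAO charge, at B3LYP-D3(BJ)/def2-SVP. The carbons of the new bond open with a charge of -0.29 e on C7 at the reactant end of the path and a charge of -0.28 e on C2. Then come a charge of -0.24 e on C7 at the transition state and a charge of -0.26 e on C2. C6 and C3, the carbons of the breaking bond, open with a charge of -0.24 e on C6 at the reactant end of the path and a charge of -0.14 e on C3. Then come a charge of -0.25 e on C6 at the transition state and a charge of -0.18 e on C3.

How far has each bond moved at the top of the climb? The saddle point carries C7-C2 with a bond order of 0.47 and C6-C3 with a bond order of 0.48. On the side of the new double bonds stand C1-C6 with a bond order of 1.42 and C3-C4 with a bond order of 1.34. The old double bonds show C7-C1 with a bond order of 1.45 and C4-C2 with a bond order of 1.41. Along the path the bonds change in one stage. C7-C2 has made 48% of its change in bond order at the transition state, and C6-C3 has made 51% of its change in bond order. At the transition state, C6-C3 and C7-C2 are about equally far along. The two forming and breaking bonds have made 50% of their change in bond order on average at the transition state, with a synchronicity of 0.97 at the transition state. The blind forecast that the transition state would be early does not hold: the saddle point is central.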